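Start at the reactant end of the path, with the structures as drawn: `CC[C:6]([CH2:3]C)([O-:7])[C:8](C1OCCO1)=[O:9]>>CC[C:6](=[O:7])[C@@:8](C1OCCO1)([CH2:3]C)[O-:9]`.

As drawn, from left to right, this step is an alpha-ketol rearrangement of an alkoxide, a carbon group passing from the carbinol carbon to the carbonyl carbon.

Read the left side atom by atom. C6 carries two ethyl groups, the oxygen O7 with its negative charge, and C8. C8 is a carbonyl carbon, double-bonded to O9. The molecule also holds a ring of five atoms, two of them oxygen. That ring stands on C8. The methylene carbon of one ethyl group is labelled C3.

Now the right side. There C3 stands on C8, C6 is a carbonyl carbon double-bonded to O7, and O9 carries the negative charge. The ring stays on C8, and the other ethyl group stays on C6. So C3-C8 forms and C6-C3 breaks. O7-C6 rises to a double bond, and C8-O9 drops to a single bond.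

That much the drawing gives. It leaves open where the transition state lies, how high it stands, and whether the two bonds change together or one after the other. Each of these claims needs a number, and each number needs its terms. The setting, unless another is named: electronic energy, B3LYP-D3(BJ)/ma-def2-SVP (with p functions on hydrogen), a conductor-like polarizable continuum model of water, with a barrier measured from the minimum at the reactant end of the path; the geometries were optimised in that medium too. By bond order is meant the Wiberg bond order in the IAO basis.

What do C3-C8 and C6-C3 measure on the way up? 26% into the stretch of the path in which the bonds change, the electronic energy at B3LYP-D3(BJ)/ma-def2-SVP (with p functions on hydrogen) in a conductor-like polarizable continuum model of water stands at 12.9 kcal/mol above the minimum at the reactant end of the path; C3-C8 is 2.24 Å long (bond order 0.16), C6-C3 is 1.91 Å long (0.60).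

Where does the transition state lie? 42% of the stretch of the path in which the bonds change lies before the transition state.

And how high does it stand? The calculation puts the climb at a 14.9 kcal/mol barrier in electronic energy above the minimum at the reactant end of the path at B3LYP-D3(BJ)/ma-def2-SVP (with p functions on hydrogen) in a conductor-like polarizable continuum model of water. Beside it stands an 18.9 kcal/mol barrier in electronic energy above the minimum at the reactant end of the path at ωB97M-V/def2-TZVP//B3LYP-D3(BJ)/ma-def2-SVP (with p functions on hydrogen) in a conductor-like polarizable continuum model of water.

How far have the forming and breaking bonds moved by that point? The two forming and breaking bonds have made 44% of their change in bond order at the transition state, on average: by that measure (under 40% early, over 60% late) it is central; where it lies on the way, in per cent of the stretch, is another measure.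

Do the two bonds change together or one after the other? Along the path C6-C3 changes before C3-C8. The path runs in one stage.

Where is each bond half changed? C6-C3 is half changed at 36% of the stretch of the path in which the bonds change; C3-C8 is half changed at 58% of that stretch.

What do C3-C8 and C6-C3 measure past the transition state? 99% into the stretch of the path in which the bonds change, the electronic energy at B3LYP-D3(BJ)/ma-def2-SVP (with p functions on hydrogen) in a conductor-like polarizable continuum model of water stands at 0.8 kcal/mol below the minimum at the reactant end of the path; C3-C8 is 1.61 Å long (bond order 0.88), C6-C3 is 2.36 Å long (0.04).

From the point at 99% of that stretch the energy has 5.8 kcal/mol yet to fall to the minimum at the product end of the path. The whole step carries a -6.6 kcal/mol reaction energy in electronic energy between the minima at the two ends of the path at B3LYP-D3(BJ)/ma-def2-SVP (with p functions on hydrogen) in a conductor-like polarizable continuum model of water.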